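The bonds to be made and broken are read off `C/[N+:3]([CH2-:9])=[CH:2]/C#N.C[CH:5]=[CH2:6]>>C[N:3]1[CH2:9][CH2:6][C@H:5](C)[C@@H:2]1C#N`: C2-C5 and C9-C6 form, and C5-C6 drops to a single bond. As drawn, from left to right, this step is a 1,3-dipolar cycloaddition of an azomethine ylide to an alkene. The ylide `[CH2-:9]/[N+:3](C)=[CH:2]\C#N` carries a methyl group on N3, which bears the formal positive charge and is doubly bonded to C2. C9 is a methylene end attached to N3, and it bears the formal negative charge. C2 carries one hydrogen and the cyano group. The alkene `[CH2:6]=[CH:5]C` is propene: C5 carries the methyl group and one hydrogen, and C6 is a methylene end. The product `C[C@H:5]1[CH2:6][CH2:9][N:3](C)[C@H:2]1C#N` is an uncharged, saturated five-membered ring of four carbons and one nitrogen. The carbon-nitrogen double bond of the ylide is a single bond in this ring. C2 and C5 are drawn as stereocentres in the product. Each reaction energy is taken between the separate, relaxed molecules of the two sides; both levels are run on one set of geometries, from B3LYP-D3(BJ)/def2-SVP; electronic energies in the gas phase are used throughout. This step's reaction energy is -49.9 kcal/mol at B3LYP/def2-SVP and -56.7 kcal/mol at B3LYP-D3(BJ)/def2-SVP; that is a shift of -6.8 kcal/mol. Among the 449 steps counted for this class, the shift has a median of -8.0 kcal/mol, eight of ten from -9.3 kcal/mol to -6.5 kcal/mol; this step, one of those counted, lies inside that span. On a further step of the class, the estimate of the reaction energy at B3LYP-D3(BJ)/def2-SVP is the value at B3LYP/def2-SVP less 8.0 kcal/mol, give or take 1.5 kcal/mol (how far the span above reaches from its median); the margin is on the shift between the two levels alone, not on how accurate either level is. On this step: -49.9 kcal/mol less 8.0 kcal/mol gives -57.9 kcal/mol; at B3LYP-D3(BJ)/def2-SVP the calculation gives -56.7 kcal/mol, a gap of 1.2 kcal/mol, inside the margin.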